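The bonds to be made in `[CH:6]#[N+:8][NH-:1].C=CC[CH:3]=[CH2:5]>>C=CC[C@@H:3]1[NH:1][N:8]=[CH:6][CH2:5]1` are C6-C5 and N1-C3. As drawn, from left to right, this step is a 1,3-dipolar cycloaddition of a nitrile imine to an alkene.

What is gone on the product side? No atom leaves either molecule. C5-C3 drops to a single bond, and C6-N8, triple on the reactant side, stands as a double bond on the product side.

What are the two molecules? `[CH:6]#[N+:8][NH-:1]` is a chain of three heavy atoms: C6 carries one hydrogen, N8 the formal positive charge, and N1 one hydrogen and the formal negative charge. `C=CC[CH:3]=[CH2:5]` is an open chain of five carbons with a double bond at each end; C3 and C5 are the two carbons of one of these.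

What stands on the product side? `C=CC[C@H:3]1[CH2:5][CH:6]=[N:8][NH:1]1` is uncharged, with a five-membered ring of C3, N1, N8, C6 and C5.

What sits on that ring? C3, a stereocentre as drawn, bears one hydrogen and an allyl group, and C5 is a ring methylene.

Electronic energies in the gas phase are used throughout; each reaction energy is taken between the separate, relaxed molecules of the two sides; only the level of the energy changes: the geometries are those of B3LYP-D3(BJ)/def2-SVP.

This step's reaction energy is -65.6 kcal/mol at B3LYP-D3(BJ)/def2-SVP and -59.4 kcal/mol at B3LYP-D3(BJ)/def2-TZVP, a shift of +6.2 kcal/mol.

In this class, with 323 steps counted, the median shift is +6.8 kcal/mol, with eight of ten between +5.8 kcal/mol and +9.1 kcal/mol; this step, one of those counted, lies inside that span.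

On a further step of the class, the class's rule gives its reaction energy at B3LYP-D3(BJ)/def2-TZVP as the one at B3LYP-D3(BJ)/def2-SVP plus 6.8 kcal/mol, with a margin of 2.3 kcal/mol, that span's farthest reach from its median; what the margin covers is the shift's spread among the counted steps, not the error of either level.

Applied to this step, the rule turns -65.6 kcal/mol into -58.8 kcal/mol (plus 6.8 kcal/mol), where B3LYP-D3(BJ)/def2-TZVP gives -59.4 kcal/mol; 0.6 kcal/mol apart, inside the margin. With the geometries unchanged, a better level, ωB97M-V/def2-TZVP, gives this step a reaction energy of -70.3 kcal/mol.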